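The ring in which the bonds change holds five reacting atoms at the saddle point, and all of them can be picked out of the reaction as drawn: `Cc1ccc([N:5]=[N+:1]=[N-:4])cc1.N#C/[CH:6]=[CH:2]\C#N>>Cc1ccc([N:5]2[N:1]=[N:4][C@H:2](C#N)[C@@H:6]2C#N)cc1`. The step drawn here, read from left to right, is a 1,3-dipolar cycloaddition of an azide to an alkene.

Three of those atoms are the azide chain, N5, N1 and N4, with N5 carrying the methyl-substituted benzene ring. The other two are the alkene carbons, C6 and C2, and each of these bears a cyano group. Two bonds form, N5-C6 and N4-C2. On the alkene side, C6-C2 drops to a single bond. On the azide side, N5-N1 drops to a single bond. The drawn product closes N5, N1, N4, C2 and C6 into a ring, with a cyano group on each of its two carbons.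

The saddle point and the minima on both sides were optimised at B3LYP-D3(BJ)/def2-SVP, and every other level here is a single point on those geometries. As a chemist deciding whether to trust a barrier, I have two questions about this one saddle point. How high is the barrier, and how far does that number differ from level to level?

Before any energy, the convention: unless something else is named, an energy here is an electronic energy at B3LYP-D3(BJ)/def2-SVP in the gas phase and a barrier is counted from the separated molecules.

One single point differs from the geometry's own level in the basis set alone, and set against B3LYP-D3(BJ)/def2-SVP, B3LYP-D3(BJ)/def2-TZVP//B3LYP-D3(BJ)/def2-SVP raises the barrier, counted from the separated molecules, by 3.5 kcal/mol; both barriers are in electronic energy in the gas phase. The next one keeps that basis set and takes another functional, and set against B3LYP-D3(BJ)/def2-SVP, PBE0-D3(BJ)/def2-TZVP//B3LYP-D3(BJ)/def2-SVP raises the barrier, counted from the separated molecules, by 1.7 kcal/mol; both barriers are in electronic energy in the gas phase. The last one returns to the basis set of the geometry's own level with a third functional, and set against B3LYP-D3(BJ)/def2-SVP, ωB97X-D/def2-SVP//B3LYP-D3(BJ)/def2-SVP raises the barrier, counted from the separated molecules, by 3.3 kcal/mol; both barriers are in electronic energy in the gas phase.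

What are the barriers themselves, in the same order? The starting figure is a 13.0 kcal/mol barrier above the separated molecules, in electronic energy at B3LYP-D3(BJ)/def2-SVP in the gas phase. With the basis set changed, the step faces a 16.5 kcal/mol barrier above the separated molecules, in electronic energy at B3LYP-D3(BJ)/def2-TZVP//B3LYP-D3(BJ)/def2-SVP in the gas phase. The second functional gives a 14.7 kcal/mol barrier above the separated molecules, in electronic energy at PBE0-D3(BJ)/def2-TZVP//B3LYP-D3(BJ)/def2-SVP in the gas phase. The third gives a 16.3 kcal/mol barrier above the separated molecules, in electronic energy at ωB97X-D/def2-SVP//B3LYP-D3(BJ)/def2-SVP in the gas phase.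

Now the other end of the path, the closed ring `Cc1ccc(N2N=N[C@H](C#N)[C@@H]2C#N)cc1` against the two starting molecules. What does the step release at each level? The geometry's own level gives a -15.4 kcal/mol reaction energy between the separate, relaxed molecules of the two sides, in electronic energy at B3LYP-D3(BJ)/def2-SVP in the gas phase. The changed basis set gives a -9.4 kcal/mol reaction energy between the separate, relaxed molecules of the two sides, in electronic energy at B3LYP-D3(BJ)/def2-TZVP//B3LYP-D3(BJ)/def2-SVP in the gas phase. The second functional comes to a -18.9 kcal/mol reaction energy between the separate, relaxed molecules of the two sides, in electronic energy at PBE0-D3(BJ)/def2-TZVP//B3LYP-D3(BJ)/def2-SVP in the gas phase. The third comes to a -22.8 kcal/mol reaction energy between the separate, relaxed molecules of the two sides, in electronic energy at ωB97X-D/def2-SVP//B3LYP-D3(BJ)/def2-SVP in the gas phase.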